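`FC(F)[C:5]#[N+:8][S-:3].CC(=O)O[CH:1]=[C:2](C)C>>CC(=O)O[C@@H:1]1[S:3][N:8]=[C:5](C(F)F)[C:2]1(C)C`

`N#CC[C:5]#[N+:8][S-:3].CC(=O)O[CH:1]=[C:2](C)C>>CC(=O)O[C@@H:1]1[S:3][N:8]=[C:5](CC#N)[C:2]1(C)C`

Taken from left to right as drawn, each of the two reactions is a 1,3-dipolar cycloaddition of a nitrile sulfide to an alkene.

A single group separates the two structures: the difluoromethyl member carries a difluoromethyl group on C5, and the cyanomethyl member carries a cyanomethyl group there. The left-hand side of each reaction holds two molecules. One is the nitrile sulfide, a chain of C5, N8 and S3 with a triple bond between C5 and N8, a positive formal charge on N8 and a negative formal charge on S3. The other is the alkene, with a double bond between C1 and C2, an acetate oxygen on C1 and two methyl groups on C2. The right-hand side holds one molecule, built on a five-membered ring of C1, S3, N8, C5 and C2. Two new bonds close this ring, C5-C2 and S3-C1, and no bond breaks. C5-N8 goes from triple to double, C2-C1 drops to a single bond, and the formal charges on N8 and S3 are gone. On both sides of both reactions the changed group is bonded directly to C5, an atom whose bonds change. The difluoromethyl group joins C5 through the carbon that bears its two fluorine atoms; the cyanomethyl group joins C5 through its methylene carbon, and the cyano group stands on that carbon.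

Reactants and products keep the structures optimised at B3LYP-D3(BJ)/def2-SVP, at whichever level their energy is computed; gas phase and electronic energy are common to the four reaction energies; which member has the lower, that is the more negative, reaction energy is said only for differences above 1.0 kcal/mol; for both members the reaction energy is taken between the separate, relaxed molecules of the two sides, right-hand side less left-hand side. At B3LYP/def2-SVP the difluoromethyl member shows a reaction energy of -40.6 kcal/mol, the cyanomethyl member one of -36.9 kcal/mol; the difference comes to 3.7 kcal/mol, and the lower value belongs to the difluoromethyl member. For the reaction energy at B3LYP-D3(BJ)/def2-SVP the calculation returns -51.6 kcal/mol for the difluoromethyl member and -49.1 kcal/mol for the cyanomethyl member; the difference comes to 2.5 kcal/mol, and the lower value belongs to the difluoromethyl member. Run the cyanomethyl member's reaction forwards and the difluoromethyl member's backwards, on paper: the energy of that exchange is the cyanomethyl member's reaction energy less the difluoromethyl member's. The shifts from B3LYP/def2-SVP to B3LYP-D3(BJ)/def2-SVP are -11.0 kcal/mol (the difluoromethyl member) and -12.2 kcal/mol (the cyanomethyl member); the difference was +3.7 kcal/mol and becomes +2.5 kcal/mol: a change of 1.2 kcal/mol. From 638 reactions of this class 1,143 pairs were formed and counted: a pair's difference changes by a median of 0.8 kcal/mol, against 10.1 kcal/mol for a reaction energy alone, both as sizes; in eight pairs out of ten the change is 1.9 kcal/mol or less; for the 887 pairs that can be ranked at B3LYP/def2-SVP, the ranking at B3LYP-D3(BJ)/def2-SVP is the same in 799, reversed in 6 and too close to call in 82; the pairs counted for the class include this pair. If a pair is a new one of this class, the difference at B3LYP/def2-SVP is kept as the estimate at B3LYP-D3(BJ)/def2-SVP, with 1.9 kcal/mol either way covering eight cases out of ten; of the 887 ranked pairs the ranking survives in 799; single reaction energies are shifted at least twice as much, 10.1 kcal/mol against 0.8 kcal/mol in the median; the accuracy of either level is not what these counts test. This pair: a change of 1.2 kcal/mol in the difference, within the 1.9 kcal/mol that covers eight pairs in ten; and the difluoromethyl member keeps the lower reaction energy from B3LYP/def2-SVP to B3LYP-D3(BJ)/def2-SVP.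

How often such an estimate holds was counted on some computed cases of the class; for further cases it may hold less often.

With the geometries unchanged, a better level, ωB97M-V/def2-TZVP, gives reaction energies of -61.0 kcal/mol for the difluoromethyl member and -58.9 kcal/mol for the cyanomethyl member.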